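What did the forecaster have in view? Only the drawn reaction `C[C:4](=O)[CH2:6][CH:9](C)[C:2](N)=O>>C[CH:9]=[CH2:6].C[C:4](=O)[C:2](N)=O`, the list of bonds that change, and the questions put to it. No energy, no length and no bond order of the saddle point was available to it.

What do the structures say by themselves? In the reactant `C[C:4](=O)[CH2:6][CH:9](C)[C:2](N)=O` the acetyl carbon C4 is bonded to the methylene carbon C6, and the amide carbon C2 is bonded to the neighbouring carbon C9, which also carries a methyl group. On the product side stand `C[CH:9]=[CH2:6]` and `C[C:4](=O)[C:2](N)=O`. So C9-C2 breaks, C6-C4 breaks, and C2-C4 forms. The reacting atoms C2, C4, C6 and C9 make a ring of four atoms at the transition state.

How high did the forecaster expect the barrier to be? The forecaster reasoned that a four-centre exchange of this kind has no favourable orbital arrangement, so it expected a very high barrier. It thought that the carbonyl groups could assist the migration and that acyl and carbamoyl radicals should be moderately stabilised, so the barrier would stay below the cost of cleaving both bonds outright.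

Which lengths did it expect? The forecaster judged the acetyl group to be the better migrating group, so it expected C6-C4 to be largely broken at the saddle point. The forecaster thought that C9-C2 would also be stretched, since a secondary carbon should stabilise developing radical character, but it expected this bond to be the less stretched of the two.

What look did it expect for the transition state? The forecaster reasoned that an energetically costly reaction with both breaking bonds elongated should have a late transition state.

The RGD1 data set gives the saddle point and the energies: electronic energies at B3LYP-D3/TZVP in the gas phase, each side as the set optimised it, each molecule on its own. Ours, on the set's geometries, are the bond orders (Wiberg, IAO basis) and the IAO charges, at B3LYP-D3(BJ)/def2-SVP. The set assigned the saddle point to this reaction with a trained classifier, and it reports no path followed from it at a DFT level.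

How long are the two breaking bonds in the optimised saddle point? The amide side comes out with C9-C2 at 2.32 Å at the transition state. The forecast of 2.00 Å for C9-C2 came out 0.32 Å too short. On the acetyl side the geometry has C6-C4 at 1.63 Å. For this second bond, the forecast of 2.50 Å for C6-C4 came out 0.87 Å too long.

How do the two compare in bond order? The bond order of C6-C4 at the transition state, 0.76, is larger than that of C9-C2, 0.20. The new bond shows C2-C4 at 1.90 Å at the transition state, with a C2-C4 bond order of 0.50.

How far has each bond come? In shares of the change, C9-C2 has made 79% of its change in bond order, and C6-C4 has made 22% of its change in bond order. For the forming bond, C2-C4 has made 56% of its change in bond order. On average the three forming and breaking bonds stand at 52% of their change in bond order. As to the position of the saddle point, the blind forecast that the transition state would be late does not hold: the transition state is central.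

What of the energies? The calculation finds a reaction energy that comes to 26.2 kcal/mol. The way back has a 52.0 kcal/mol reverse barrier above the separate products. In the forward direction stands a barrier of 78.2 kcal/mol above the reactant. The blind forecast of 98.0 kcal/mol for the barrier came out 19.8 kcal/mol too high.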